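The forecaster reasoned from the drawn reaction `CC(=O)[N-:5][N+:2](C)=[CH2:3].C[Se][CH:7]=[CH2:1]>>C[Se][C@H:7]1[N:5](C(C)=O)[N:2](C)[CH2:3][CH2:1]1` that a three-atom dipole would add across the carbon-carbon double bond of the second molecule. As drawn, from left to right, this step is a 1,3-dipolar cycloaddition of an azomethine imine to an alkene. Partner A is `[CH2:3]=[N+:2](C)[N-:5]C(C)=O`, which bears N2, C3 and N5, and partner B is `[CH2:1]=[CH:7][Se]C`, which bears C1 and C7. In partner A, N2 carries a methyl group and stands between the methylene end C3 and N5, and N5 carries the acetyl group. In partner B, C7 carries the methylseleno group and C1 is the methylene end. The product `C[Se][C@@H:7]1[CH2:1][CH2:3][N:2](C)[N:5]1C(C)=O` holds a five-membered ring. C3-C1 and N5-C7 are the new bonds, while C3-N2 drops to a single bond and C1-C7 drops to a single bond.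

The forecaster reasoned that the acetyl group would spread the negative charge of N5 and make that end less nucleophilic. It inferred that C3 would be the more electrophilic terminus. It reasoned that the selenium lone pair would push density onto C1, and that C7 would be able to carry positive character. From the structures one would expect the C3-C1 bond to be the further advanced, because it joins the best donor site to the best acceptor site. The N5-C7 bond should trail it and should be the longer of the two at the transition state. Selenium should support the partial positive charge on C7 at that point. For the barrier, the forecaster judged that the acyl group would raise it. It thought that the selenium donor would help. It reasoned that counting from the complex of the two partners would add the cost of the lost association. The transition state should be early.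

The optimised structure of the saddle point shows C3-C1 at 2.11 Å at the transition state. The forecast of 2.20 Å for C3-C1 is 0.09 Å longer than the calculated value and counts as a hit. For the second new bond the same structure has N5-C7 at 2.38 Å. The forecast of 2.50 Å for N5-C7 is 0.12 Å longer than the calculated value and counts as a hit. The finished ring has C3-C1 at 1.55 Å at the product end of the path and N5-C7 at 1.45 Å.

Lengths alone leave open how far each bond has come, and a measure is needed for that: by bond order is meant the Wiberg bond order in the IAO basis, by charge the IAO charge, at B3LYP-D3(BJ)/def2-SVP. The bond order of C3-C1 at the transition state, 0.43, is larger than that of N5-C7, 0.25. The two bonds drawn double in the partners appear in the saddle point with a C3-N2 bond order of 1.34 at the transition state and a C1-C7 bond order of 1.55. Measured against the whole path, C3-C1 stands at 43% of its change in bond order, and N5-C7 stands at 24% of its change in bond order. On average the two forming bonds stand at 33% of their change in bond order. The calculation assigns a synchronicity of 0.71 at the transition state. The path runs in one stage, and along the path C3-C1 changes before N5-C7. The blind forecast that the transition state would be early holds: the transition state is early.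

The atoms at the ends of the new bonds can be followed along the path as well. The nitrogen end carries -0.40 e on N5 at the reactant end of the path, then -0.32 e on N5 at the transition state. The methylene end of partner A carries -0.21 e on C3 at the reactant end of the path, then -0.17 e on C3 at the transition state. On partner B the calculation has -0.28 e on C1 at the reactant end of the path, then -0.30 e on C1 at the transition state. The selenium-bearing carbon shows -0.25 e on C7 at the reactant end of the path, then -0.25 e on C7 at the transition state. By this measure, the forecast of a partial positive charge on C7 does not hold.

Orbital energies come next. Partner A has the HOMO of partner A at -6.3 eV at B3LYP-D3(BJ)/def2-SVP and the LUMO of partner A at -1.6 eV at B3LYP-D3(BJ)/def2-SVP. Partner B has the HOMO of partner B at -5.7 eV at B3LYP-D3(BJ)/def2-SVP and the LUMO of partner B at -0.1 eV at B3LYP-D3(BJ)/def2-SVP. The gap from the HOMO of partner B to the LUMO of partner A at B3LYP-D3(BJ)/def2-SVP, 4.1 eV, is smaller than the gap from the HOMO of partner A to the LUMO of partner B at B3LYP-D3(BJ)/def2-SVP, 6.2 eV.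

For the energies that remain, the setting, unless another is named: free energy (harmonic, 1 M), ωB97M-V/def2-TZVP//B3LYP-D3(BJ)/def2-SVP, the gas phase, with a barrier measured from the complex of the two partners. Bringing each partner into its shape at the saddle point has its price: the electronic distortion energy of partner A at B3LYP-D3(BJ)/def2-SVP in the gas phase, 15.3 kcal/mol, is larger than that of partner B, 11.0 kcal/mol. Against that stands an electronic interaction energy of -22.4 kcal/mol between the two distorted partners at the transition state at B3LYP-D3(BJ)/def2-SVP in the gas phase. Along the path, the two ends are separated by a -33.6 kcal/mol reaction energy at ωB97M-V/def2-TZVP//B3LYP-D3(BJ)/def2-SVP in the gas phase, in free energy (harmonic, 1 M), between the minima at the two ends of the path. What remains is the height of the saddle point over the complex. Level after level on the same structures (the saddle point and the minima on both sides, from B3LYP-D3(BJ)/def2-SVP), the barrier in free energy (harmonic, 1 M) above the complex of the two partners in the gas phase reads 13.2 kcal/mol at B3LYP-D3(BJ)/def2-SVP, 14.9 kcal/mol at B3LYP/6-31G(d), 10.8 kcal/mol at PBE0-D3(BJ)/def2-SVP, 12.3 kcal/mol at PBE0-D3(BJ)/def2-TZVP and 16.3 kcal/mol at ωB97M-V/def2-TZVP. The blind forecast of 22.0 kcal/mol for the barrier in free energy (harmonic, 1 M) above the complex of the two partners at ωB97M-V/def2-TZVP//B3LYP-D3(BJ)/def2-SVP in the gas phase lies 5.7 kcal/mol over the calculated value.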